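Question: in the step `O=[C:5]1[CH2:9]/[C:2](=C\c2ccncc2)[O:3]1>>O=[C:5]=[O:3].C(c1ccncc1)=[C:2]=[CH2:9]`, how far along its path does the saddle point lie, how does that position go with the reaction energy within the class and between classes, and does this step go with its class?

Two bonds have to be broken, C9-C5 and O3-C2, and no bond has to be made between atoms that start apart. Two bonds already present change as well: C9-C2 rises to a double bond, and C5-O3 rises to a double bond.

As drawn, from left to right, this step is a loss of carbon dioxide from a 4-alkylidene beta-lactone to an allene.

The reactant `O=[C:5]1[CH2:9]/[C:2](=C\c2ccncc2)[O:3]1` is a four-membered ring of C5, C9, C2 and O3, with three carbons and one oxygen. C5 is the carbonyl carbon of the ring. It is joined to C9 and to O3, and it carries a carbonyl oxygen outside the ring. That oxygen has no label, and its double bond to C5 is drawn on both sides of the reaction. C9 is a methylene carbon with two hydrogens, and it stands between C5 and C2. C2 is joined to C9 and to O3, and it has a double bond to a carbon outside the ring. That outer carbon bears one hydrogen and a pyridine ring, attached through the ring carbon across from the pyridine nitrogen.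

Now follow the atoms. C9-C5 and O3-C2 lie on opposite sides of the four-membered ring, so breaking both leaves two pieces with two ring atoms each: C5 with O3, and C9 with C2. The first piece keeps the carbonyl oxygen, and C5 then has two double bonds to oxygen, which gives `O=C=O`. The second piece keeps the outer carbon and the pyridine ring, which gives `[CH2:9]=[C:2]=Cc1ccncc1`. In that product C2 is the middle carbon of a chain of three, with a double bond to each neighbour. C9 is the methylene end, still with its two hydrogens, and the other end still bears its hydrogen and the pyridine ring. No hydrogen moves, no formal charge is drawn on either side, and one molecule gives two.

At B3LYP-D3(BJ)/def2-SVP in the gas phase: electronic energies, counted from the minimum at the reactant end of the path; a bond's progress is the share made of its change in Wiberg bond order between the path's two ends. The step has a barrier of 49.8 kcal/mol and a reaction energy of -3.5 kcal/mol. The saddle point in numbers: C9-C5 1.83 Å (bond order 0.51) and O3-C2 2.09 Å (bond order 0.23). 62%: so far, on the mean, the two breaking bonds have come at the saddle point; over 39 steps of the class, computed alike, the median is 61%, and the middle eight tenths run from 60% to 63%: this step lies at the upper edge of that span, within a point of its end. Up to a reaction energy of -3.5 kcal/mol, their median, these steps make up the more downhill half, with saddle points at a median of 62%; the other half at 61%: within a point of each other: in this class the two halves do not part; this step is of the more downhill half. Three classes computed alike, in the order of their median reaction energies, each with that median and with the median of how far the bonds have come at its saddle points: 34 steps of the kind a 1,3-dipolar cycloaddition of a nitrile ylide to an imine: -56.4 kcal/mol, 26%; 70 steps of the kind a 1,3-dipolar cycloaddition of a nitrone to an imine: -11.9 kcal/mol, 44%; this step's own class, 39 steps: -3.5 kcal/mol, 61%. Of every 100 steps of this step's class 0 have the bond in C9-C5's place further along at the saddle point, 97 the one in O3-C2's place, and in 3 the two are level or no call can be made; in this step O3-C2 is the further along. Eight of ten or more of the steps of this step's class keep within 2 points of its median; allow for as much on a next step of the class.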